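Begin with the groups around the reacting atoms. In `N=[C:1](N)[NH2:9]` the carbon C1 carries three nitrogens: an imine nitrogen by a double bond, and two amino groups, one of which is N9. In `C=[CH:8][N:2](C)O` the nitrogen N2 bears a methyl group, a hydroxyl group and the vinyl carbon C8, which is double-bonded to a terminal methylene. The products are `[H]/N=[C:1](/N)[N:2](C)O` and `C=[CH:8][NH2:9]`, so the two carbons swap their nitrogens. N2-C1 forms and C8-N9 forms. C1-N9 breaks and N2-C8 breaks. The four reacting atoms form a ring of four atoms at the transition state.

What would one expect from the drawings alone? The forecaster reasoned that C1 should be the natural target for a nitrogen lone pair. It reasoned that N2 could serve as a reasonable donor in spite of its vinyl neighbour. The forecaster pictured N2 closing in on C1 at the saddle point, while N9 would only begin to swing toward C8. The forecaster thought that a vinyl carbon should resist substitution. N2-C1 was therefore expected to be further along than C1-N9 at the saddle point, and the forming bond was expected to be the shorter of these two. The forecaster argued that a four-membered ring without any proton relay should be costly, and it guessed a barrier to suit.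

The RGD1 data set reports no path followed from this saddle point at a DFT level; it assigned the saddle point to this reaction with a trained classifier. The saddle point and the energies are the set's: electronic energies at B3LYP-D3/TZVP in the gas phase, each side as the set optimised it, each molecule on its own. Ours, at B3LYP-D3(BJ)/def2-SVP on the set's geometries, are the bond orders (Wiberg, IAO basis) and the IAO charges.

How long are the four bonds at the saddle point? The optimised structure has 2.07 Å for N2-C1 and 1.50 Å for C8-N9 and 1.57 Å for C1-N9 and 1.98 Å for N2-C8 at the transition state. For the new bond at the guanidine carbon, the forecast of 1.85 Å for N2-C1 is 0.22 Å shorter than the calculated value. The forecast of 1.95 Å for C1-N9 is 0.38 Å longer than the calculated value.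

How far has each bond come? At C1 the shares are these: N2-C1 has made 26% of its change in bond order, and C1-N9 has made 29% of its change in bond order. Setting those two bonds side by side: the blind forecast that N2-C1 would be further along than C1-N9 at the transition state does not hold: C1-N9 and N2-C1 are about equally far along at the transition state. The vinyl carbon gives another picture: C8-N9 has made 77% of its change in bond order at the transition state, and N2-C8 has made 67% of its change in bond order. The forecast that N9 would only begin to swing toward C8 while N2 closed in on C1 does not hold. Two comparisons between the ends of the ring can be made: at the transition state, C8-N9 is further along than N2-C1, and at the transition state, N2-C8 is further along than C1-N9. Over the whole ring, on average the four forming and breaking bonds stand at 50% of their change in bond order at the transition state, and the transition state is central.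

Now the height of the climb. The calculation finds a barrier above the separate reactants that comes to 73.1 kcal/mol. As to that figure, the blind forecast of 48.0 kcal/mol for the barrier lies 25.1 kcal/mol under the calculated value. The two sides are set against each other by a reaction energy that comes to 2.1 kcal/mol. For the way back there is a 71.0 kcal/mol reverse barrier above the separate products.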